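`CC(C)O[C:5](=[O:8])[CH:6]=[C:10]=[O:2].Cl[C:9]#[CH:7]>>CC(C)O[c:5]1[o:8][c:9](Cl)[cH:7][c:10](=[O:2])[cH:6]1`

`Cl[C:5]([CH:6]=[C:10]=[O:2])=[O:8].Cl[C:9]#[CH:7]>>Cl[c:5]1[cH:6][c:10](=[O:2])[cH:7][c:9](Cl)[o:8]1`

Read from left to right, both reactions drawn here are of one class: each is a [4+2] cycloaddition of an alpha-oxoketene with an alkyne to a 4H-pyran-4-one.

The single change sits on C5: the isopropoxy member has an isopropoxy group there, bonded through its oxygen, and the chloro member has a chlorine atom. Everything else in the two drawings is identical. In each alpha-oxoketene, C5 carries O8 as a carbonyl oxygen and is joined to C6. C6 bears a hydrogen and is double-bonded to C10, the ketene carbon, which is double-bonded to O2. The alkyne is chloroacetylene in both: C9 carries chlorine, C7 carries hydrogen, and a triple bond joins them.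

Two bonds form, O8-C9 and C10-C7, and neither drawing marks a bond that breaks. As drawn, C5-C6 rises to a double bond, O8-C5 drops to a single bond, C6-C10 drops to a single bond, and the C9-C7 triple bond becomes a double bond.

The changed group stands on C5, which forms neither new bond and is next to O8, one end of O8-C9.

Each product is a six-membered ring with one oxygen in it. Going round, the ring reads O8, C9, C7, C10, C6, C5, with O2 on C10 as the ring carbonyl. O8 sits between C5, bearing the varied group, and C9, bearing chlorine.

No lower barrier is named where the two lie within 1.0 kcal/mol; the barriers are given in electronic energy, in the gas phase; each structure is the one optimised at B3LYP-D3(BJ)/def2-SVP, whatever the level of its energy; for either member a barrier is the height above the separated molecules.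

The isopropoxy member comes to a barrier of 22.7 kcal/mol at B3LYP/def2-SVP, the chloro member to one of 21.0 kcal/mol; the gap is 1.7 kcal/mol, and the lower barrier is the chloro member's.

The isopropoxy member's barrier stands at 17.4 kcal/mol and the chloro member's at 16.2 kcal/mol at B3LYP-D3(BJ)/def2-SVP: the chloro member has the lower barrier, by 1.2 kcal/mol.

Set against B3LYP/def2-SVP, B3LYP-D3(BJ)/def2-SVP moves the isopropoxy member's barrier by -5.3 kcal/mol and the chloro member's by -4.8 kcal/mol; the chloro member's barrier less the isopropoxy member's makes a gap of -1.7 kcal/mol before the change and of -1.2 kcal/mol after, a move of 0.5 kcal/mol.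

For the 299 pairs counted in this class, which 216 reactions make up, the sizes of the moves have these medians: 5.7 kcal/mol for a barrier, 0.3 kcal/mol for a gap; for eight of ten gaps the move is 0.6 kcal/mol or less; of the 177 pairs whose gap is called at B3LYP/def2-SVP, the order at B3LYP-D3(BJ)/def2-SVP is the same in 172, the reverse in none and too close to call in 5; the count takes in this pair too.

Should a further pair of this class come up, the gap at B3LYP/def2-SVP stands for the gap at B3LYP-D3(BJ)/def2-SVP, give or take 0.6 kcal/mol in eight cases of ten; a barrier by itself moves by 5.7 kcal/mol in the median, at least twice as far as a gap (0.3 kcal/mol); these numbers are on the change of level alone, not on how true either level is.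

This pair's gap moves by 0.5 kcal/mol, within the allowance of 0.6 kcal/mol; the pair's order holds: the chloro member has the lower barrier at B3LYP/def2-SVP and at B3LYP-D3(BJ)/def2-SVP.

How often such an estimate holds was counted on some computed cases of the class; for further cases it may hold less often.

With the geometries unchanged, a better level, ωB97M-V/def2-TZVP, gives barriers of 25.2 kcal/mol for the isopropoxy member and 24.0 kcal/mol for the chloro member.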